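Start with the bonds that have to be made and broken, and read them off the drawing: `COC(OC)[CH2:7][C:4](C)(C)[S@:8](C)=[O:9]>>COC(OC)[CH:7]=[C:4](C)C.C[S:8][OH:9]`.

As drawn, from left to right, this step is a sulfoxide syn elimination.

Which bonds are gone on the right? Two of them: H7-C7 breaks and C4-S8 breaks. Which bond is new? H7-O9 forms: H7 passes from C7 to O9. You also see that C7-C4 rises to a double bond.

What is the molecule on the left? It is a sulfoxide and a dimethyl acetal in one chain. S8 carries a methyl group and O9, and it is a stereocentre as drawn. C4 carries two methyl groups besides S8 and C7. C7 is a methylene carbon, with H7 as one of its two hydrogens, and it is bonded to the acetal carbon with its two methoxy groups.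

And on the right? You have two molecules. One is an alkene that carries the acetal carbon on C7 and two methyl groups on C4. The other is methanesulfenic acid, in which S8 holds the methyl group and a single bond to O9, and O9 holds the former H7.

Electronic energies in the gas phase are used throughout; a reaction energy is the difference between the separate, relaxed molecules of the two sides; the geometries come from B3LYP-D3(BJ)/def2-SVP and stay the same at both levels.

This step's reaction energy reads 12.8 kcal/mol at B3LYP-D3(BJ)/def2-SVP and 15.0 kcal/mol at B3LYP-D3(BJ)/def2-TZVP: the reaction energy shifts by +2.2 kcal/mol.

Within the class, over 87 counted steps, the shift has its median at +5.3 kcal/mol; +2.9 kcal/mol to +6.2 kcal/mol holds eight of ten; this step, one of those counted, lies under that span.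

Given a further step of the class, the reaction energy at B3LYP-D3(BJ)/def2-TZVP is estimated as the one at B3LYP-D3(BJ)/def2-SVP plus 5.3 kcal/mol, give or take 2.4 kcal/mol (how far that span reaches from its median); the margin tells how well the one level can stand in for the other in this class, not how accurate either is.

On this step: 12.8 kcal/mol plus 5.3 kcal/mol gives 18.1 kcal/mol, where B3LYP-D3(BJ)/def2-TZVP gives 15.0 kcal/mol, 3.1 kcal/mol away, outside the margin.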